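`CC(=O)[C@@H]1[NH:1][CH2:5]1`

N1-H5 has to form and C5-H5 has to break in `CC(=O)[C@@H]1[NH:1][CH2:5]1>>CC(=O)[C@@H]1[NH2+:1][CH-:5]1`. The bonds that change in this step: a hydrogen-nitrogen bond forms and a carbon-hydrogen bond breaks; the members of its class, steps that start from one molecule, drawn from two public data sets and recomputed here, share this pattern. The class takes in which changing bonds share an atom and leaves out all else in a structure; in size the members go up to 9 non-hydrogen atoms.

What is the starting molecule? It is an aziridine, a three-membered ring made of N1, C5 and one unlabelled carbon. That unlabelled ring carbon is drawn as a stereocentre: it bears one hydrogen and an acetyl group, whose carbonyl carbon is attached directly to the ring and carries a methyl group and a doubly bonded oxygen.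

What sits at the reacting atoms? N1 is an uncharged amine nitrogen, bonded to both ring carbons and to one hydrogen. C5 is the methylene carbon of the ring, bonded to N1 and to the acetyl-bearing carbon, and it carries two hydrogens, one of them H5. The acetyl group stands on neither reacting atom.

Where does H5 go? N1 and C5 are bonded neighbours in the ring, so H5 leaves one ring atom and arrives at the atom adjacent to it, within the same molecule.

What is new in the product? N1 now bears two hydrogens and a formal positive charge, and C5 bears a single hydrogen and a formal negative charge.

Barriers from the minimum at the reactant end of the path, in electronic energy, in the gas phase, on geometries optimised at B3LYP-D3(BJ)/def2-SVP.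

Between B3LYP/def2-SVP and B3LYP-D3(BJ)/def2-SVP this step's barrier moves by -0.4 kcal/mol: from 69.4 kcal/mol to 69.0 kcal/mol. Of its class 223 steps are computed alike: for them that move has a median of -0.2 kcal/mol, and eight of ten lie between -0.6 kcal/mol and +0.2 kcal/mol: this step lies inside that span. In the median the class hardly moves, by -0.2 kcal/mol: what matters is the allowance; for a next step of this class computed alike, add the class's median to its barrier at B3LYP/def2-SVP and allow 0.4 kcal/mol either way for the barrier at B3LYP-D3(BJ)/def2-SVP: eight of ten or more of the counted steps lay inside. 0.4 kcal/mol is this step's miss with nothing added, 0.2 kcal/mol its miss with the median added (69.4 kcal/mol gives 69.2 kcal/mol, against 69.0 kcal/mol at B3LYP-D3(BJ)/def2-SVP); the second is within the allowance. This step is itself among the 223 steps counted.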